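Every bond stays in place through this step, and the drawing you begin with is the drawing you end with. Here is the molecule: `[cH:10]1[c:9](-[c:11]2[c:2]3[cH:8]cccc3cc[cH:5]2)[n:1]([CH2:6][C:4](O)=O)c(c1-c1ccccc1)-c1ccco1`. Now find the bond C9-C11, which joins a pyrrole ring to a naphthalene unit. What happens here is a rotation about the bond linking two aromatic rings, through the plane. On the pyrrole side, C9 sits between N1 and C10; on the naphthalene side, C11 sits between C2, a ring-fusion carbon, and C5. Energies and coordinates were obtained with a neural network potential named OrbMol v2. The pyrrole also carries a furan ring and a phenyl group, and both of these stand away from the moving bond. At N1 you find an acetic acid arm, with C6 as its methylene carbon and C4 as its carboxylic acid carbon.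

What flanks the axis? Of the four atoms beside the axis, N1 bears a methylene carbon, C10 bears a hydrogen, C2 belongs to a fused ring and C5 bears a hydrogen. That leaves your questions open: which edge meets which, how far do the rings swing, and what does the acid arm do meanwhile?

Take the first question. At the top N1 faces C5 and C10 faces C2. Take the second. The angle between the two ring planes reads 8° at the top, against about 70° at the outset and about 80° at the finish. At the top the torsion angle N1-C9-C11-C2 comes to 168°. The angle N1-C9-C11 reads 124° at the top, against 122° at the outset and 122° at the finish. How near do the hydrogens on the two edges come? Where N1 passes C5, the nearest approach is H6···H5 at 1.81 Å. Where C10 passes C2, H10···H8 closes to 1.68 Å at the top. And the arm, does it stay still? The group joined through C6-N1 turns as well, and the torsion C4-C6-N1-C9 measures -62° at the top.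

The potential approximates ωB97M-V in def2-TZVPD. With the shape in hand, what does this passage cost you? The measure is gas-phase electronic energy, from the first minimum, unless said otherwise. The passage takes a climb of 16.0 kcal/mol in electronic energy to the saddle point, and the same step carries a free energy barrier of 17.9 kcal/mol at 298 K (Grimme's treatment of low modes). The path started from a single starting conformer. What about the two ends of the step, compared with each other? The end lies at 0.1 kcal/mol in electronic energy against the start, which counts as level. In free energy at 298 K, the end minus the start is 0.5 kcal/mol. Only this passage was computed, not the one that brings N1 past C2.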